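`CCO[C:5](/[CH:4]=[CH:7]/COC[CH:9]=[CH2:6])=[CH2:1]`

Several groups can be read off the drawn reactant at once: an ethoxy group sits on C5, which is bonded to the terminal methylene carbon C1 and to C4, while a chain of methylene, oxygen and methylene links C7 to C9, and C9 carries the methylene end C6. The step as drawn is `CCO[C:5](/[CH:4]=[CH:7]/COC[CH:9]=[CH2:6])=[CH2:1]>>CCO[C:5]1=[CH:4][C@@H:7]2COC[C@H:9]2[CH2:6][CH2:1]1`. The step drawn here, read from left to right, is an intramolecular Diels-Alder reaction. As drawn, C7-C9 forms, C1-C6 forms, C4-C5 rises to a double bond, and C7-C4, C5-C1 and C9-C6 each drop to a single bond. The product as drawn holds a five-membered ring containing the oxygen, fused to a six-membered ring that carries the ethoxy group.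

From the structures alone, both new bonds should form in a single concerted event, with no intermediate. The forecaster thought the ethoxy group would concentrate electron density at C1. It judged that the tether would outweigh the weak electronic push of an alkene without an activating group. The forecaster reasoned that three atoms between C7 and C9 would hold those carbons close, and that C7-C9 would be ahead of C1-C6 at the transition state. The transition state was expected to sit roughly midway along the path. The forecaster expected a barrier somewhat above that of an activated intramolecular case, with an unactivated alkene reacting through a short tether. It also reasoned that the trans arrangement would force the tether into a less relaxed geometry.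

For the energy profile, what follows is electronic energy at B3LYP-D3(BJ)/def2-SVP in the gas phase, with each barrier counted from the minimum at the reactant end of the path, wherever nothing else is named. Throughout, bond orders are Wiberg bond orders in the IAO basis. The atoms to watch are C7, C9, C1 and C6: 1% of the way along the stretch of the path in which the bonds change, the electronic energy at B3LYP-D3(BJ)/def2-SVP in the gas phase lies 10.0 kcal/mol above the minimum at the reactant end of the path; C7-C9 measures 2.61 Å (bond order 0.05), C1-C6 measures 2.82 Å (0.05).

Where does the transition state lie? The transition state lies at 48% of the stretch of the path in which the bonds change. The blind forecast that the transition state would be central does not hold: early or late is judged here by the bond orders: on average the two forming bonds have come 37% of their way at the transition state (early under 40%, late over 60%), which makes it early; the place on the way, in per cent of the stretch, is a second measure.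

How high does the saddle point stand? The calculation gives a barrier of 26.1 kcal/mol in electronic energy above the minimum at the reactant end of the path at ωB97M-V/def2-TZVP//B3LYP-D3(BJ)/def2-SVP in the gas phase. Beside it stands a barrier of 20.9 kcal/mol in electronic energy above the minimum at the reactant end of the path at B3LYP-D3(BJ)/def2-SVP in the gas phase. The blind forecast of 24.0 kcal/mol for the barrier in electronic energy above the minimum at the reactant end of the path at B3LYP-D3(BJ)/def2-SVP in the gas phase was 3.1 kcal/mol too high.

In what sequence do the two forming bonds change? At the transition state, C1-C6 and C7-C9 are about equally far along. Along the stretch, C7-C9 has made half of its change by 56% of the stretch of the path in which the bonds change, and C1-C6 has made half of its change by 55% of that stretch. The blind forecast that C7-C9 would change before C1-C6 along the path stays open: the calculation does not settle it. As to the number of stages, the forecast that the path would run in one stage holds: along the path the bonds change in one stage.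

For C7-C9 and C1-C6 once more, 99% of the way along the stretch of the path in which the bonds change, the electronic energy at B3LYP-D3(BJ)/def2-SVP in the gas phase lies 19.5 kcal/mol below the minimum at the reactant end of the path; C7-C9 measures 1.62 Å (bond order 0.92), C1-C6 measures 1.70 Å (0.95). The point at 99% of that stretch is not the path's end: its energy stands 14.9 kcal/mol above the minimum at the product end of the path. The step has a reaction energy that comes to -34.4 kcal/mol in electronic energy between the minima at the two ends of the path at B3LYP-D3(BJ)/def2-SVP in the gas phase.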